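`CN(C)C(=O)C(C)(C)[c:8]1[n:3][s:2][c:5](=O)[o:9]1`

Let us begin with what sits where on the board. The ring has five atoms: C8, N3, S2, C5 and O9. C8 carries a quaternary carbon, and that carbon bears two methyl groups and a dimethylamide group. C5 carries an exocyclic carbonyl oxygen and sits between S2 and O9. N3 links C8 to S2. Here is the whole step as we draw it: `CN(C)C(=O)C(C)(C)[c:8]1[n:3][s:2][c:5](=O)[o:9]1>>CN(C)C(=O)C(C)(C)[C:8]#[N+:3][S-:2].O=[C:5]=[O:9]`. As drawn, from left to right, this step is a loss of carbon dioxide from a 1,3,4-oxathiazol-2-one to a nitrile sulfide.

Reading across the arrow, we see two ring bonds go: C8-O9 breaks and S2-C5 breaks. C8-N3 is drawn as a triple bond on the right, and C5-O9 rises to a double bond in the departing carbon dioxide. N3 ends with a formal positive charge, and S2 ends at the terminus with a formal negative charge.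

What height do we put on this from the drawing alone? The forecaster pictured a saddle point with two partly broken bonds and a forming triple bond. It reasoned that the substituent on C8 would do little to the barrier because that group would not be conjugated with the ring. Carbon dioxide should pull the reaction energy down as an exceptionally stable fragment. The forecaster argued that the nitrile sulfide would be a high-energy and weakly bound dipole. It reasoned that forming this dipole would cost the stabilisation of the ring. The forecaster concluded that the fragmentation would be uphill in electronic energy.

Now we need numbers. What follows is electronic energy at ωB97M-V/def2-TZVP on geometries from B3LYP-D3(BJ)/def2-SVP in the gas phase wherever nothing else is named, with each barrier counted from the reactant at its lowest located minimum. The climb to the saddle point comes to a 39.2 kcal/mol barrier in electronic energy above the reactant at its lowest located minimum at ωB97M-V/def2-TZVP//B3LYP-D3(BJ)/def2-SVP in the gas phase. On the height of that saddle point, the blind forecast of 31.0 kcal/mol for the barrier in electronic energy above the reactant at its lowest located minimum at ωB97M-V/def2-TZVP//B3LYP-D3(BJ)/def2-SVP in the gas phase lies 8.2 kcal/mol under the calculated value.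

We can also start the count at another place on the path, the minimum at its reactant end. From there we read a 38.0 kcal/mol barrier in electronic energy above the minimum at the reactant end of the path at ωB97M-V/def2-TZVP//B3LYP-D3(BJ)/def2-SVP in the gas phase.

Next we hold the structures still and swap the method. With the saddle point and the minima on both sides kept as optimised at B3LYP-D3(BJ)/def2-SVP, the barrier in electronic energy above the reactant at its lowest located minimum in the gas phase comes to 32.3 kcal/mol at B3LYP-D3(BJ)/def2-SVP, 32.8 kcal/mol at B3LYP-D3(BJ)/6-31G(d), 36.1 kcal/mol at M06-2X/6-311+G(d,p) and 39.2 kcal/mol at ωB97M-V/def2-TZVP. Now we take two of these methods, one at a time, against the method that made the geometries. Set against B3LYP-D3(BJ)/def2-SVP, B3LYP-D3(BJ)/6-31G(d)//B3LYP-D3(BJ)/def2-SVP moves the barrier, counted from the reactant at its lowest located minimum, by 0.5 kcal/mol, which counts as about the same, both in electronic energy in the gas phase. Set against B3LYP-D3(BJ)/def2-SVP, M06-2X/6-311+G(d,p)//B3LYP-D3(BJ)/def2-SVP raises the barrier, counted from the reactant at its lowest located minimum, by 3.8 kcal/mol, both in electronic energy in the gas phase.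

Where does the step lead? The path ends with a reaction energy of 15.4 kcal/mol in electronic energy between the minima at the two ends of the path at ωB97M-V/def2-TZVP//B3LYP-D3(BJ)/def2-SVP in the gas phase. The geometry's own method gives a reaction energy of 7.7 kcal/mol in electronic energy between the minima at the two ends of the path at B3LYP-D3(BJ)/def2-SVP in the gas phase. The two sides show a reaction energy of 22.0 kcal/mol in electronic energy between the separate, relaxed molecules of the two sides at ωB97M-V/def2-TZVP//B3LYP-D3(BJ)/def2-SVP in the gas phase. The blind forecast of 6.0 kcal/mol for the reaction energy in electronic energy between the separate, relaxed molecules of the two sides at ωB97M-V/def2-TZVP//B3LYP-D3(BJ)/def2-SVP in the gas phase lies 16.0 kcal/mol under the calculated value.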